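How high is the barrier for `CC(C)/[CH:1]=[S+:6]/[O-:8].Fc1cccc([CH:4]=[CH2:3])c1>>CC(C)[C@@H:1]1[S:6][O:8][CH2:3][C@@H:4]1c1cccc(F)c1`, and how far does that number differ from one level of theory to another?

Let us start with the bonds, reading them straight off the drawing. Two bonds form: C1-C4 and O8-C3. C1 is the carbon on the left-hand molecule that carries the isopropyl group, and it is double-bonded to S6. S6 in turn holds O8. On the other molecule, C4 is the alkene carbon that bears the fluorophenyl ring, and C3 is the methylene end. C1-S6 drops to a single bond, and C4-C3 drops to a single bond. S6 has a formal positive charge and O8 a formal negative one on the left, and both are neutral as drawn on the right. In the product, C1, S6, O8, C3 and C4 make up a five-membered ring.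

The step drawn here, read from left to right, is a 1,3-dipolar cycloaddition of a sulfine (a thiocarbonyl oxide) to an alkene.

At the saddle point the reacting atoms form a ring of five atoms, and its shape is endo. That saddle point and the minima on both sides were optimised at B3LYP-D3(BJ)/def2-SVP. Every other level here is a single point on those geometries. What, then, does each change of level do to the barrier, and how high is the barrier at each one?

We need a convention for the energies. Unless something else is named, an energy here is an electronic energy at B3LYP-D3(BJ)/def2-SVP in the gas phase, and a barrier is counted from the separated molecules.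

Take the shifts now, and begin with a change of basis set and of dispersion treatment in one move. Going from B3LYP-D3(BJ)/def2-SVP to B3LYP/6-31G(d)//B3LYP-D3(BJ)/def2-SVP, in electronic energy in the gas phase, raises the barrier, counted from the separated molecules, by 13.7 kcal/mol.

Next, keep the basis set of the geometry's own level and look at the dispersion term alone. At B3LYP-D3(BJ)/def2-SVP, in electronic energy, the D3(BJ) dispersion term lowers the barrier, counted from the separated molecules, by 13.0 kcal/mol.

Now keep the dispersion term and change the basis set. Going from B3LYP-D3(BJ)/def2-SVP to B3LYP-D3(BJ)/def2-TZVP//B3LYP-D3(BJ)/def2-SVP, in electronic energy in the gas phase, raises the barrier, counted from the separated molecules, by 9.5 kcal/mol.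

The remaining case changes the functional and the basis set at once. Going from B3LYP-D3(BJ)/def2-SVP to ωB97X-D/6-311+G(d,p)//B3LYP-D3(BJ)/def2-SVP, in electronic energy in the gas phase, raises the barrier, counted from the separated molecules, by 7.7 kcal/mol.

And the barriers themselves, taken in the same order? Keeping the structures of the saddle point and of the minima on both sides as B3LYP-D3(BJ)/def2-SVP gave them, the barrier in electronic energy above the separated molecules in the gas phase is 5.2 kcal/mol at B3LYP-D3(BJ)/def2-SVP, 18.9 kcal/mol at B3LYP/6-31G(d), 18.3 kcal/mol at B3LYP/def2-SVP, 14.7 kcal/mol at B3LYP-D3(BJ)/def2-TZVP and 12.9 kcal/mol at ωB97X-D/6-311+G(d,p).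

Now the reaction energies, which compare the two sides of the drawing, in the same order of levels. The geometry's own level yields a -42.3 kcal/mol reaction energy in electronic energy between the separate, relaxed molecules of the two sides at B3LYP-D3(BJ)/def2-SVP in the gas phase. The first single point yields a -30.0 kcal/mol reaction energy in electronic energy between the separate, relaxed molecules of the two sides at B3LYP/6-31G(d)//B3LYP-D3(BJ)/def2-SVP in the gas phase. The next comes out as a -31.0 kcal/mol reaction energy in electronic energy between the separate, relaxed molecules of the two sides at B3LYP/def2-SVP//B3LYP-D3(BJ)/def2-SVP in the gas phase. Then the calculation has a -23.8 kcal/mol reaction energy in electronic energy between the separate, relaxed molecules of the two sides at B3LYP-D3(BJ)/def2-TZVP//B3LYP-D3(BJ)/def2-SVP in the gas phase. The remaining level closes the series with a -41.2 kcal/mol reaction energy in electronic energy between the separate, relaxed molecules of the two sides at ωB97X-D/6-311+G(d,p)//B3LYP-D3(BJ)/def2-SVP in the gas phase. Outside that comparison, for steps of this kind the more reliable ωB97M-V/def2-TZVP puts the reaction energy about 7 kcal/mol higher than ωB97X-D/6-311+G(d,p) does, which would make it about -34 kcal/mol for this step. ωB97M-V/def2-TZVP also gives this step a barrier of 16.7 kcal/mol.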